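In `CO[C:4][O:1]C.CC[C:3](C(=O)OC)=[CH2:6]>>CC[C@:3]1(C(=O)OC)[C@:4](OC)([O:1]C)[CH2:6]1`, C4-C6 and C4-C3 have to be made. C6-C3 drops to a single bond, and the drawing shows no bond that breaks.

As drawn, from left to right, this step is an addition of a singlet carbene to an alkene (cyclopropanation).

Which molecule brings C4? The reactant on the left is dimethoxycarbene. C4 has two bonds in the drawing, one to O1 and one to the oxygen of the second methoxy group, and it carries no hydrogen.

Which molecule brings C3 and C6? The reactant on the right is an alkene, a methyl ester with its double bond between C3 and C6. C6 is a methylene end with two hydrogens. C3 carries an ethyl group and the methyl ester group.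

What stands on the product side? There is one molecule, a cyclopropane, and every atom of both reactants is in it. Its three-membered ring consists of C3, C4 and C6. Both new bonds end at C4, which now has four bonds: two to methoxy oxygens and two to ring carbons. C3 now has four carbon neighbours and is drawn as a stereocentre. C6 is the ring methylene.

Electronic energies in the gas phase are used throughout; both levels are run on one set of geometries, from B3LYP-D3(BJ)/def2-SVP; each reaction energy is taken between the separate, relaxed molecules of the two sides.

This step's reaction energy is -41.3 kcal/mol at B3LYP-D3(BJ)/def2-SVP and -38.5 kcal/mol at ωB97M-V/def2-TZVP: the reaction energy shifts by +2.8 kcal/mol.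

In this class, with 134 steps counted, the shift has a median of +5.1 kcal/mol, eight of ten from +3.1 kcal/mol to +5.7 kcal/mol; this step is among those counted and lies under that span.

For a further step in this class, add 5.1 kcal/mol to its reaction energy at B3LYP-D3(BJ)/def2-SVP to estimate the one at ωB97M-V/def2-TZVP, usually to within 2.0 kcal/mol, that span's farthest reach from its median; the margin tells how well the one level can stand in for the other in this class, not how accurate either is.

This step by the rule: -41.3 kcal/mol plus 5.1 kcal/mol comes to -36.2 kcal/mol, where ωB97M-V/def2-TZVP gives -38.5 kcal/mol; the difference, 2.3 kcal/mol, is outside the margin.

How often such an estimate holds was counted on some computed cases of the class; for further cases it may hold less often.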